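`C[c:1]1[n:3][n:11][cH:4][n:10][n:6]1.FC(F)(F)[CH:9]=[CH2:7]`

Two groups mark the reacting carbons as drawn. Ring carbon C1 of the azine carries a methyl group, and alkene carbon C9 carries a trifluoromethyl group. The other two reacting carbons, C4 and C7, carry only hydrogen, and C7 is the terminal methylene end of the alkene. The step is written `C[c:1]1[n:3][n:11][cH:4][n:10][n:6]1.FC(F)(F)[CH:9]=[CH2:7]>>C[C@@:1]12[N:3]=[N:11][C@@H:4]([N:10]=[N:6]1)[CH2:7][C@@H:9]2C(F)(F)F`. The step drawn here, read from left to right, is a Diels-Alder reaction of an azine with an alkene.

The azine is a six-membered ring of four nitrogen atoms and two carbon atoms. On the product side, C1 and C4 are linked by three bridges: N3 and N11, N6 and N10, and C9 and C7. Two bonds form, C1-C9 and C4-C7, and no bond breaks. C9-C7 drops to a single bond. Around the ring, C1-N3, C1-N6, C4-N10 and N11-C4 drop to single bonds, while N3-N11 and N6-N10 rise to double bonds. These changes can be followed along the path, and by bond order is meant the Wiberg bond order in the IAO basis, by charge the IAO charge.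

Read from the structures alone, the ring would be the electron-poor partner and the alkene would have to donate. The forecaster reasoned that the trifluoromethyl group on C9 would make the alkene a poor donor. It thought that the methyl group on C1 would hurt slightly as well. It expected the two new bonds to pay for what the ring gives up, and it concluded that the step should run downhill overall. The forecaster concluded with a single figure for the barrier.

The forecaster reasoned, probably mistakenly, that the donating orbital of the alkene would have its larger lobe on C7, since the trifluoromethyl group should pull density away from C9; that pull tends instead to leave C7 the electron-poor end of the π bond. It argued that the unsubstituted C7 should also be the easier end to reach. Hence the forecaster expected C4-C7 to change before C1-C9. The forecaster reasoned that the two carbon-carbon bonds would form in one pericyclic event with no intermediate, so it expected a single stage. It judged that the transition state should sit central, neither early nor late.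

The energies now enter. Barriers are counted from the complex of the two partners; unless something else is named they are given in electronic energy, in the gas phase, at B3LYP-D3(BJ)/def2-SVP.

On the climb, the two distances between ring carbons and alkene carbons are what to watch in the molecule. At 26% of the stretch of the path in which the bonds change the electronic energy at B3LYP-D3(BJ)/def2-SVP in the gas phase is 13.1 kcal/mol above the complex of the two partners, with C1-C9 at 2.51 Å (bond order 0.11), C4-C7 at 2.37 Å (0.13).

Where does the transition state lie? The transition state comes at 53% of the stretch of the path in which the bonds change. The blind forecast that the transition state would be central does not hold: judged by how far the bond changes have come, the transition state is early.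

How high is this saddle point? The calculation finds a barrier of 18.4 kcal/mol in electronic energy above the complex of the two partners at B3LYP-D3(BJ)/def2-SVP in the gas phase. Beside it stands a barrier of 21.3 kcal/mol in electronic energy above the complex of the two partners at ωB97M-V/def2-TZVP//B3LYP-D3(BJ)/def2-SVP in the gas phase. For the height, the blind forecast of 23.0 kcal/mol for the barrier in electronic energy above the complex of the two partners at B3LYP-D3(BJ)/def2-SVP in the gas phase lies 4.6 kcal/mol over the calculated value.

Do the two new bonds change at once or one after the other? C4-C7 is half changed at 57% of the stretch of the path in which the bonds change. C1-C9 is half changed at 63% of that stretch. The blind forecast that C4-C7 would change before C1-C9 along the path has the numbers leaning for it: they put C4-C7 ahead, though not by enough on every measure for a firm call. Turning to the path as a whole, the forecast that the path would run in one stage holds: along the path the bonds change in one stage.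

Past the transition state, the same two distances are again the ones to read. At 96% of the stretch of the path in which the bonds change the electronic energy at B3LYP-D3(BJ)/def2-SVP in the gas phase is 6.5 kcal/mol below the complex of the two partners, with C1-C9 at 1.79 Å (bond order 0.83), C4-C7 at 1.60 Å (0.91).

At 96% of that stretch the path is not yet at its end: the energy there lies 10.2 kcal/mol above the minimum at the product end of the path. The step has a -16.7 kcal/mol reaction energy in electronic energy between the minima at the two ends of the path at B3LYP-D3(BJ)/def2-SVP in the gas phase.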